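`CC[C:4]1=[CH:8][CH2:2][S:5](=O)(=O)[C@H:6]1C`

A: Start with the atoms that react. S5 carries two oxygens and sits between C2, a bare methylene, and C6, which bears a methyl group. C4, the ring neighbour of C6, bears an ethyl group, and C8 carries one hydrogen.

B: And the whole change?

A: Written out, the step is `CC[C:4]1=[CH:8][CH2:2][S:5](=O)(=O)[C@H:6]1C>>CC/[C:4]([CH:8]=[CH2:2])=[CH:6]/C.O=[S:5]=O`. As drawn, from left to right, this step is a cheletropic loss of sulfur dioxide from a 3-sulfolene to a diene.

B: Which bonds are involved?

A: C2-S5 breaks and C6-S5 breaks. C2-C8 rises to a double bond and C4-C6 rises to a double bond, while C8-C4 drops to a single bond.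

B: What would one have said from the structures alone?

A: The forecaster pictured one concerted event. It reasoned that the barrier should come from two bonds stretching at once, with little charge separation. The methyl group on C6 was thought to weaken the carbon-sulfur bond it sits on. The forecaster thought the ethyl and methyl groups should make the diene better stabilized, and it expected both effects to nudge the barrier down. The forecaster reasoned that trading two single bonds for one new pi bond and a free sulfur dioxide should cost energy. It thought the conjugation and substitution of the diene should trim that cost slightly.

B: Then how high is the climb?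

A: The level is ωB97M-V/def2-TZVP//B3LYP-D3(BJ)/def2-SVP in the gas phase and the energies are given in electronic energy, unless something else is named; a barrier is counted from the reactant at its lowest located minimum. The calculation gives a barrier of 39.0 kcal/mol in electronic energy above the reactant at its lowest located minimum at ωB97M-V/def2-TZVP//B3LYP-D3(BJ)/def2-SVP in the gas phase. On that height, the blind forecast of 35.0 kcal/mol for the barrier in electronic energy above the reactant at its lowest located minimum at ωB97M-V/def2-TZVP//B3LYP-D3(BJ)/def2-SVP in the gas phase was 4.0 kcal/mol too low.

B: The path itself ends on a reactant minimum. Is that a starting point of its own?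

A: It is, and there the figure is a barrier of 38.8 kcal/mol in electronic energy above the minimum at the reactant end of the path at ωB97M-V/def2-TZVP//B3LYP-D3(BJ)/def2-SVP in the gas phase.

B: What do other levels make of the same structures?

A: Keeping the structures of the saddle point and of the minima on both sides as B3LYP-D3(BJ)/def2-SVP gave them, the barrier in electronic energy above the reactant at its lowest located minimum in the gas phase is 23.1 kcal/mol at B3LYP-D3(BJ)/def2-SVP, 29.3 kcal/mol at B3LYP-D3(BJ)/def2-TZVP, 36.8 kcal/mol at M06-2X/def2-TZVP, 34.6 kcal/mol at ωB97X-D/6-311+G(d,p) and 39.0 kcal/mol at ωB97M-V/def2-TZVP.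

B: And each shift against the level of the geometry?

A: Going from B3LYP-D3(BJ)/def2-SVP to B3LYP-D3(BJ)/def2-TZVP//B3LYP-D3(BJ)/def2-SVP, in electronic energy in the gas phase, raises the barrier, counted from the reactant at its lowest located minimum, by 6.2 kcal/mol. Going from B3LYP-D3(BJ)/def2-SVP to ωB97X-D/6-311+G(d,p)//B3LYP-D3(BJ)/def2-SVP, in electronic energy in the gas phase, raises the barrier, counted from the reactant at its lowest located minimum, by 11.4 kcal/mol. Going from B3LYP-D3(BJ)/def2-SVP to M06-2X/def2-TZVP//B3LYP-D3(BJ)/def2-SVP, in electronic energy in the gas phase, raises the barrier, counted from the reactant at its lowest located minimum, by 13.7 kcal/mol.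

B: Where does the step lead?

A: It ends at the diene `C=C/C(=C\C)CC` and `O=S=O`. The two ends of the path lie apart by a 15.9 kcal/mol reaction energy in electronic energy between the minima at the two ends of the path at ωB97M-V/def2-TZVP//B3LYP-D3(BJ)/def2-SVP in the gas phase. Beside that stands a 2.1 kcal/mol reaction energy in electronic energy between the minima at the two ends of the path at B3LYP-D3(BJ)/def2-SVP in the gas phase.

B: And once the two products have parted?

A: Then comes a 20.7 kcal/mol reaction energy in electronic energy between the separate, relaxed molecules of the two sides at ωB97M-V/def2-TZVP//B3LYP-D3(BJ)/def2-SVP in the gas phase. The blind forecast of 18.0 kcal/mol for the reaction energy in electronic energy between the separate, relaxed molecules of the two sides at ωB97M-V/def2-TZVP//B3LYP-D3(BJ)/def2-SVP in the gas phase was 2.7 kcal/mol too low.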